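What can be read off the drawing before any number is asked for? The reactant `C=N[O:4][CH2:3][O:1][C:2](=C)N` has a methylene carbon, C3, held between two oxygens. O1 leads on to C2, a carbon that carries an amino group and a terminal methylene end. O4 leads on to the nitrogen of a methylene imine unit. The products are `[O:1]=[CH2:3]` and `C=N[O:4][C:2](=C)N`. To get there, C2-O1 breaks, C3-O4 breaks, and C2-O4 forms. C3-O1 rises to a double bond. The reacting atoms C2, O1, C3 and O4 form a ring of four atoms at the transition state.

What would someone say who had the structures alone? The forecaster reasoned that the amino group and the double bond on C2 should steady positive character there as the link to O1 stretches, but it was mistaken about the double bond: C2 is a vinylic carbon, so of the two only the amino group can do that. It thought that O4 would swing toward C2 only once that carbon had been made electrophilic, and that C2-O1 would therefore change before C2-O4. The forecaster pictured a region like an ion pair between the two events, and it expected the path to run in two stages through a single transition state. The forecaster judged that the small ring should make the climb costly, but it expected the amino group and the carbonyl being made to bring the cost down. The forecaster concluded that the transition state would be central, since to the forecaster the leading bond should be largely gone while the new one would be only partly made.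

None of this can be checked until the terms are fixed. For the energies: unless something else is named, an energy here is an electronic energy at B3LYP-D3(BJ)/def2-SVP in the gas phase, and a barrier is counted from the minimum at the reactant end of the path. For the bonds: bond orders are Wiberg bond orders in the IAO basis.

The first thing to know is where the three bonds around C2 and C3 stand on the way up. Some way along, 24% into the stretch of the path in which the bonds change, the electronic energy at B3LYP-D3(BJ)/def2-SVP in the gas phase stands at 62.5 kcal/mol above the minimum at the reactant end of the path; C2-O4 is 2.18 Å long (bond order 0.13), C2-O1 is 1.89 Å long (0.51), C3-O4 is 1.52 Å long (0.80). What then is the height of the top? The path's own summit amounts to a barrier of 67.5 kcal/mol in electronic energy above the minimum at the reactant end of the path at B3LYP-D3(BJ)/def2-SVP in the gas phase. A second look on the same geometry yields a barrier of 71.4 kcal/mol in electronic energy above the minimum at the reactant end of the path at ωB97M-V/def2-TZVP//B3LYP-D3(BJ)/def2-SVP in the gas phase. On the height, the blind forecast of 38.0 kcal/mol for the barrier in electronic energy above the minimum at the reactant end of the path at B3LYP-D3(BJ)/def2-SVP in the gas phase was 29.5 kcal/mol too low.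

Where on the path does that summit sit? In the calculation, the transition state lies at 37% of the stretch of the path in which the bonds change. The blind forecast that the transition state would be central holds: judged by how far the bond changes have come, the transition state is central.

Which of the two bonds to C2 moves when? Two markers speak to it: C2-O1 is half changed at 24% of the stretch of the path in which the bonds change, and C2-O4 is half changed at 61% of that stretch. As to the sequence, the blind forecast that C2-O1 would change before C2-O4 along the path holds: along the path C2-O4 lags behind C2-O1.

Does the path pause anywhere between these events? Concerning its shape, the forecast that the path would run in two stages does not hold: the path runs in one stage.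

What remains is to see how things stand where formaldehyde has come away from C2 and O4. Close to the product end, 99% into the stretch of the path in which the bonds change, the electronic energy at B3LYP-D3(BJ)/def2-SVP in the gas phase stands at 24.0 kcal/mol above the minimum at the reactant end of the path; C2-O4 is 1.43 Å long (bond order 0.91), C2-O1 is 2.71 Å long (0.00), C3-O4 is 2.33 Å long (0.07).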